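`CO[C-:7]([CH:3]=[CH2:1])[N+:8]#[C:4]C>>CO[C:7]1=[CH:3][CH2:1][C:4](C)=[N:8]1`

`C[C:4]#[N+:8][C-:7](c1cccc(C#N)c1)[CH:3]=[CH2:1]>>C[C:4]1=[N:8][C:7](c2cccc(C#N)c2)=[CH:3][CH2:1]1`

The pair shown is made of two reactions of a single class: from left to right as drawn, a 1,5-electrocyclisation of a C-vinyl nitrile ylide each time.

One swap separates the two drawings: the group on C7 is methoxy in the methoxy member and 3-cyanophenyl in the 3-cyanophenyl member. Everything else in these notes applies to both. Left-hand side: an open chain. C7 carries a vinyl unit made of C3 and the methylene end C1, C7 is bonded to N8, and N8 is triply bonded to C4, which bears a methyl group. C7 has the formal minus charge and N8 the formal plus charge. Right-hand side: a neutral five-membered ring with one nitrogen in it. The new bond is C4-C1, and it closes the ring. C7-C3 rises to a double bond, C3-C1 drops to a single bond, and C4-N8 is drawn triple on the left-hand side and double on the right-hand side. Both formal charges are gone. The swapped group is bonded to C7 on both sides, so it sits on an atom whose bonds change: the charged carbon on the left-hand side, the ring carbon between N8 and C3 on the right-hand side. C3 and N8 stand between C7 and the two ends of the new bond. In the 3-cyanophenyl member, the cyano group sits out on the aryl ring, meta to the ring carbon bonded to C7.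

Reaction energies are ranked with their signs, the more negative being the lower, and not ranked at 1.0 kcal/mol or less apart; either member's reaction energy is a difference between the reactant and the product, each at its lowest located minimum: right-hand side less left-hand side; neither kind of energy has structures of its own: structures and harmonic frequencies are those of B3LYP-D3(BJ)/def2-SVP; the level B3LYP-D3(BJ)/def2-SVP and the gas phase are common to the four reaction energies; the conditions behind a free energy are an ideal gas at 1 atm for each molecule, and 298.15 K.

Taken in electronic energy, the reaction energy is -45.8 kcal/mol in the methoxy member's case and -43.0 kcal/mol in the 3-cyanophenyl member's, so that the methoxy member lies 2.8 kcal/mol lower.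

The methoxy member's reaction energy in free energy amounts to -41.8 kcal/mol, the 3-cyanophenyl member's to -39.4 kcal/mol: a difference of 2.4 kcal/mol, and the methoxy member lies lower.

On paper, the 3-cyanophenyl member's reaction forwards and the methoxy member's backwards add up to an exchange, whose energy is the 3-cyanophenyl member's reaction energy less the methoxy member's.

As the kind of energy changes, the methoxy member's reaction energy shifts by +4.0 kcal/mol, the 3-cyanophenyl member's by +3.6 kcal/mol; the difference was +2.8 kcal/mol and becomes +2.4 kcal/mol: a change of 0.4 kcal/mol.

For this class the count runs over 112 pairs, which draw on 98 reactions: this change of the kind of energy shifts a reaction energy by 3.9 kcal/mol and the difference within a pair by 0.6 kcal/mol, median sizes; in eight pairs out of ten the difference changes by at most 1.1 kcal/mol; a lower member can be named in electronic energy in 81 pairs: in free energy the same member is lower in 78, the other in none, and the call is too close in 3; that count includes this pair.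

On a further pair from this class, no correction is applied: the difference in electronic energy is taken over in free energy, and eight times out of ten that misses by 1.1 kcal/mol or less; in 78 of the 81 ranked pairs the lower member stays the same; single reaction energies are shifted at least twice as much, 3.9 kcal/mol against 0.6 kcal/mol in the median; the accuracy of the harmonic treatment is not what these counts test.

In this pair the difference changes by 0.4 kcal/mol, within the rule's 1.1 kcal/mol; the ranking is the same both times: the methoxy member lies lower in electronic energy and in free energy.

How often such an estimate holds was counted on some computed cases of the class; for further cases it may hold less often.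

On the same geometries the more reliable ωB97M-V/def2-TZVP gives electronic reaction energies of -54.4 kcal/mol for the methoxy member and -52.5 kcal/mol for the 3-cyanophenyl member.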